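At the reactant end of the path, before any bond has started to change, the two molecules are still separate species: the nitrone `C=CC[N+](=C)[O-]` and the alkyne `C#C`. With labels on the reacting atoms, the step is drawn as `C=CC[N+:5](=[CH2:7])[O-:6].[CH:9]#[CH:8]>>C=CC[N:5]1[CH2:7][CH:9]=[CH:8][O:6]1`. The step drawn here, read from left to right, is a 1,3-dipolar cycloaddition of a nitrone to an alkyne.

The nitrone contributes a chain of three reacting atoms: the methylene end C7, the nitrogen N5 and the oxygen O6. C7 carries two hydrogens and is joined to N5 by a double bond. N5 bears the formal positive charge. O6 bears the formal negative charge, is joined to N5 by a single bond and has no other neighbour. The remaining substituent on N5 is an allyl group, attached through its methylene carbon; the carbon-carbon double bond of that group stands outside the labelled atoms and is drawn unchanged in the product. C7 has no substituent beyond its hydrogens. The alkyne is the unsubstituted parent: C8 and C9 are joined by a triple bond, and each bears one hydrogen and nothing else.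

Two bonds form in this step: C7-C9 and O6-C8. Each joins one end of the chain of the nitrone to one carbon of the alkyne. No bond breaks as drawn. C7-N5 drops to a single bond, and C9-C8 drops to a double bond. N5-O6 is drawn as a single bond on both sides of the arrow. At the saddle point the reacting atoms form a ring of five atoms: C7, C9, C8, O6 and N5.

The path ends at the product `C=CC[N:5]1[CH2:7][CH:9]=[CH:8][O:6]1`. There N5 is neutral and has three single bonds, to the allyl group, to C7 and to O6. Both formal charges are gone. C7 is a ring methylene between N5 and C9. C9 and C8 each keep one hydrogen and carry the carbon-carbon double bond of the ring, and O6 links C8 to N5. The ring as drawn has five atoms, with the nitrogen and the oxygen as direct neighbours, and the allyl group is its one substituent.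

Counted from the complex of the two partners, the energies are electronic, at B3LYP-D3(BJ)/def2-SVP in the gas phase; how far a bond has come is measured by the share made of its change in Wiberg bond order from end to end of the path. 15.5 kcal/mol is the barrier, -44.9 kcal/mol the reaction energy. The saddle point in numbers: C7-C9 2.18 Å (bond order 0.35) and O6-C8 2.14 Å (bond order 0.31). On the mean the two forming bonds have come 31% of their way at the saddle point; the 223 steps of its class computed alike show a median of 31%, eight of ten between 28% and 33%: this step lies inside that span. These steps split at their median reaction energy, -43.3 kcal/mol: the more downhill half has its saddle points at a median of 29%, the other half at 32%: in this class the bonds have come less far at the saddle points of the more downhill steps; this step is of the more downhill half. Three classes, computed alike and ordered by their median reaction energies, each with that median and, behind it, the median of how far the bonds have come at its saddle points: this step's class, 223 steps: -43.3 kcal/mol, 31%; a 6 pi electrocyclic ring closure, 174 steps: -22.7 kcal/mol, 40%; a loss of dinitrogen from a 2,5-disubstituted tetrazole to a nitrile imine, 74 steps: +20.4 kcal/mol, 68%. On a next step of this step's class allow for 3 points to either side of the class's median: eight of ten or more of its steps lie within that; less far the more downhill that next step is.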